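I start with the drawing: `Cl[C:4]#[N+:7][O-:8].CC(=O)O[CH:3]=[C:6](C)C>>CC(=O)O[C@H:3]1[C:4](Cl)=[N:7][O:8][C:6]1(C)C`. I read off what sits on the reacting atoms. C4 carries a chlorine and is joined to N7. N7 carries O8, which is drawn with the negative formal charge. On the other molecule, C3 carries one hydrogen and the acetoxy group. C6 carries two methyl groups. To fix the names: partner A is `[O-:8][N+:7]#[C:4]Cl`, which bears C4, N7 and O8, and partner B is `CC(=O)O[CH:3]=[C:6](C)C`, which bears C3 and C6.

What has to happen? C4-C3 forms. O8-C6 forms. The product is a ring of five atoms, with the chlorine still on C4 and both methyl groups still on C6. C3-C6 drops to a single bond, and C4-N7 drops from a triple to a double bond.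

Now the outlook from the structures alone. The forecaster reasoned that chlorine makes the dipole carbon the electrophilic end, and that the main orbital interaction would pair this carbon with the alkene. It reasoned that bonds from oxygen to carbon come late in additions of this kind. The doubly methylated carbon was expected to delay its contact with the oxygen further. The carbon-carbon bond should therefore be the more advanced of the two at the saddle point, and the carbon-oxygen contact should be the longer one. For the height of the climb, the forecaster thought that chlorine activates the dipole and that the enol ester would react readily. It reasoned that the three substituents on the alkene and the entropy lost on association would keep the barrier at a middling height.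

On to the saddle point itself. Its reacting atoms form a ring of five atoms, and the optimised structure shows C4-C3 at 2.27 Å and O8-C6 at 2.44 Å at the transition state. For the carbon-carbon distance, the forecast of 2.15 Å for C4-C3 was 0.12 Å too short, which counts as a hit. The forecast of 2.45 Å for O8-C6 was 0.01 Å too long, which counts as a hit.

How far has each bond come? A convention is needed here: charges are IAO charges and bond orders are Wiberg bond orders in the IAO basis, at B3LYP-D3(BJ)/def2-SVP. Then C4-C3 stands at 25% of its change in bond order at the transition state, and O8-C6 stands at 19% of its change in bond order. On the question of which bond has come further: the blind forecast that C4-C3 would be further along than O8-C6 at the transition state has the numbers leaning in its favour: they put C4-C3 ahead, though not by enough on every measure for a firm call. Where does the saddle point lie along the path? This is an early transition state.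

Which partner gives electrons? In the calculation, partner B has given up 0.09 e of charge at the transition state.

Only now the energy. The convention: barriers are counted from the complex of the two partners; unless something else is named they are given in free energy (low modes after Grimme, 1 M), in the gas phase, at ωB97M-V/def2-TZVP//B3LYP-D3(BJ)/def2-SVP. The climb comes out as a barrier in free energy (low modes after Grimme, 1 M) above the complex of the two partners at ωB97M-V/def2-TZVP//B3LYP-D3(BJ)/def2-SVP in the gas phase that comes to 17.0 kcal/mol. As to that height, the blind forecast of 17.0 kcal/mol for the barrier in free energy (low modes after Grimme, 1 M) above the complex of the two partners at ωB97M-V/def2-TZVP//B3LYP-D3(BJ)/def2-SVP in the gas phase was exactly right, which counts as a hit. Where does the step end? The calculation finds a reaction energy of -51.5 kcal/mol in free energy (low modes after Grimme, 1 M) between the minima at the two ends of the path at ωB97M-V/def2-TZVP//B3LYP-D3(BJ)/def2-SVP in the gas phase.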